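Look first at what is drawn. The reactant is `[H]/N=[CH:8]\[C:9](=[O:1])[N:4](C)CC`. The carbonyl carbon C9 carries three neighbours: the oxygen O1, the amide nitrogen N4 and the imine carbon C8. N4 bears a methyl group and an ethyl group. C8 bears one hydrogen and is doubly bonded to an imine nitrogen that has a hydrogen of its own. The products are `[O+:1]#[C-:9]` and `[H]/N=[CH:8]\[N:4](C)CC`.

What has to happen? You can read it off by comparing the two sides. C9 leaves with O1 as carbon monoxide. For that, C9-C8 breaks and N4-C9 breaks. The two fragments that C9 used to join are linked directly, and N4-C8 forms. At the transition state N4, C8 and C9 make a three-membered ring, and O1 stands outside it.

Before you meet any number, hear how a forecaster who saw only the structures went about it. The forecaster reasoned that the lone pair on N4 would lean toward C8, which it thought to be electrophilic. It therefore expected the new carbon-nitrogen bond to begin while the link between C8 and C9 would still be largely intact. The forecaster pictured a ring-closing motion and then a fragmentation that would expel carbon monoxide, so it expected two recognisable stages. On the energy, the forecaster argued that giving up a carbon-carbon bond and the amide bond should be costly, with little compensation expected at the saddle point. The forecaster judged that the bridged geometry would look like neither end, so it expected the transition state midway.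

Now walk along the path. Two conventions come before anything else. For the energies, energies are given in electronic energy at B3LYP-D3(BJ)/def2-SVP in the gas phase, unless something else is named, and a barrier is counted from the minimum at the reactant end of the path. For the bonds, by bond order is meant the Wiberg bond order in the IAO basis.

Where do the three ring atoms stand at the start of the stretch? Watch the distance from N4 to C8 against the two bonds that C9 still has: at 1% of the stretch of the path in which the bonds change the electronic energy at B3LYP-D3(BJ)/def2-SVP in the gas phase is 22.2 kcal/mol above the minimum at the reactant end of the path, with N4-C8 at 2.40 Å (bond order 0.04), C9-C8 at 1.51 Å (0.95), N4-C9 at 1.40 Å (1.08).

Next, keep your eye on the same three contacts at the top of the profile, where all three sides of the ring can be set side by side: at 67% of that stretch the energy is 78.1 kcal/mol, with N4-C8 at 1.66 Å (bond order 0.64), C9-C8 at 1.64 Å (0.71), N4-C9 at 1.76 Å (0.58).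

How high is the top, then? The path itself has a barrier in electronic energy above the minimum at the reactant end of the path at B3LYP-D3(BJ)/def2-SVP in the gas phase that comes to 78.1 kcal/mol. A single-point energy on the same geometries yields a barrier in electronic energy above the minimum at the reactant end of the path at ωB97M-V/def2-TZVP//B3LYP-D3(BJ)/def2-SVP in the gas phase that comes to 79.0 kcal/mol. As to the height, the blind forecast of 58.0 kcal/mol for the barrier in electronic energy above the minimum at the reactant end of the path at B3LYP-D3(BJ)/def2-SVP in the gas phase lies 20.1 kcal/mol under the calculated value.

Where on the path does the saddle point sit? The transition state lies at 67% of the stretch of the path in which the bonds change. On its position, the blind forecast that the transition state would be central holds: judged by how far the bond changes have come, the transition state is central.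

Do the bonds at nitrogen move apart from each other? The computed bond orders say that along the path N4-C8 and N4-C9 change together. For the carbon-carbon bond you have two statements about the saddle point: at the transition state, N4-C8 is further along than C9-C8, and at the transition state, N4-C9 is further along than C9-C8.

That leaves the sequence and the shape of the path. The blind forecast that N4-C8 would change before C9-C8 along the path has the numbers leaning in its favour: they put N4-C8 ahead at the transition state, though not by enough on every measure for a firm call. Regarding the number of stages, the forecast that the path would run in two stages does not hold: the path runs in one stage.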